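`C[C:3](=[O:7])[N:5](c1cccc(F)c1)[SiH3:6]>>C/[C:3]([O:7][SiH3:6])=[N:5]\c1cccc(F)c1`

`CC[N:5]([SiH3:6])[C:3](C)=[O:7]>>CC/[N:5]=[C:3](\C)[O:7][SiH3:6]`

Taken from left to right as drawn, the one reaction is a 1,3-shift of a silyl group from nitrogen to oxygen and so is the other.

One swap separates the two drawings: the group on N5 is a 3-fluorophenyl ring in the 3-fluorophenyl member and an ethyl chain in the ethyl member. Left-hand side of each: N5 carries the silyl group, whose silicon is Si6, and is bound to the carbonyl carbon C3, with O7 as the carbonyl oxygen. Right-hand side of each: the silyl group is on O7, and N5 is an imine nitrogen. The bond changes are the same for both members: Si6-O7 forms, Si6-N5 breaks, N5-C3 rises to a double bond, and C3-O7 drops to a single bond. Now the placement of the changed group. It sits directly on N5 on both sides, which puts it on an atom whose bonds change. On the left-hand side it shares N5 with Si6 and C3; on the right-hand side it shares N5 with C3 alone. In the 3-fluorophenyl member a ring carbon is the atom bound to N5, and the fluorine stands meta to that carbon, off the reacting atoms. In the ethyl member a methylene carbon is the atom bound to N5, and the terminal methyl stands one atom out from it.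

The four numbers rest on the structures optimised at B3LYP-D3(BJ)/def2-SVP, on which the harmonic frequencies are computed at the same level; two reaction energies within 1.0 kcal/mol of each other are too close to call; otherwise the more negative one is named as the lower; a reaction energy is, for both members, the difference between the reactant and the product, each at its lowest located minimum, left-hand side subtracted from right-hand side; what is compared throughout is the reaction energy at B3LYP-D3(BJ)/def2-SVP in the gas phase; each free energy is that of ideal gases at 1 atm and 298.15 K.

The 3-fluorophenyl member's reaction energy in electronic energy amounts to 2.4 kcal/mol, the ethyl member's to 5.8 kcal/mol, so that the 3-fluorophenyl member lies 3.4 kcal/mol lower.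

Taken in free energy, the reaction energy is 2.9 kcal/mol in the 3-fluorophenyl member's case and 4.5 kcal/mol in the ethyl member's; the 3-fluorophenyl member's reaction energy is the lower of the two, by 1.6 kcal/mol.

Run the ethyl member's reaction forwards and the 3-fluorophenyl member's backwards, on paper: the energy of that exchange is the ethyl member's reaction energy less the 3-fluorophenyl member's.

The shifts from electronic energy to free energy are +0.5 kcal/mol (the 3-fluorophenyl member) and -1.3 kcal/mol (the ethyl member); the difference reads +3.4 kcal/mol in electronic energy and +1.6 kcal/mol in free energy and so changes by 1.8 kcal/mol.

The count for this class covers 216 pairs built from 160 reactions: signs aside, the median is 0.9 kcal/mol for a reaction energy's shift and 0.5 kcal/mol for a difference's change, and 1.0 kcal/mol bounds the change in eight pairs out of ten; a lower member can be named in electronic energy in 95 pairs: in free energy the same member is lower in 66, the other in none, and the call is too close in 29; that count includes this pair.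

For one more pair from the class, carry the difference in electronic energy over unchanged; eight times out of ten the difference in free energy lies within 1.0 kcal/mol of that; in 66 of the 95 ranked pairs the lower member stays the same; for a single reaction energy the median shift is 0.9 kcal/mol, above the difference's 0.5 kcal/mol yet under two times that; what is measured is the change of the kind of energy, not the error of the harmonic treatment.

The rule, applied to this pair, misses by 1.8 kcal/mol, outside the 1.0 kcal/mol allowed; the ranking is the same both times: the 3-fluorophenyl member lies lower in electronic energy and in free energy.

How often such an estimate holds was counted on some computed cases of the class; for further cases it may hold less often.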